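I start with the two molecules as drawn. The dipole is `COC(=O)[CH:1]=[N+:9]=[N-:5]`. C1 carries a hydrogen and the methyl ester group, and is joined to N9. N9 is joined to the terminal nitrogen N5. The alkene is `CC[C:8](C)=[CH2:7]`. C7 is a plain methylene end. C8 carries a methyl group and an ethyl group.

What must happen? C1-C7 forms. N5-C8 forms. C7-C8 drops to a single bond, and C1-N9 drops to a single bond. The product `CC[C@@]1(C)C[C@@H](C(=O)OC)N=N1` is a ring of five atoms with a quaternary carbon next to nitrogen.

Before any number, the outlook from the structures alone. The forecaster reasoned that the ester group makes the dipole an acceptable partner for a dialkyl alkene. It thought that the alkene, lacking a donor heteroatom, would give only a weak interaction. The forecaster judged that putting N5 onto the doubly substituted C8 would cost something at the saddle point. The barrier should then sit where other alkyl alkene additions sit. For the reaction energy, the forecaster argued that pi bonds are traded for sigma bonds, and that the release should be clear. It expected the ring and the quaternary centre to take some of that back.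

Now I need an energy, and a convention comes with it: unless something else is named, an energy here is an electronic energy at ωB97M-V/def2-TZVP on geometries from B3LYP-D3(BJ)/def2-SVP in the gas phase, and a barrier is counted from the separated molecules. For this saddle point I get a barrier in electronic energy above the separated molecules at ωB97M-V/def2-TZVP//B3LYP-D3(BJ)/def2-SVP in the gas phase that comes to 20.4 kcal/mol. The blind forecast of 18.0 kcal/mol for the barrier in electronic energy above the separated molecules at ωB97M-V/def2-TZVP//B3LYP-D3(BJ)/def2-SVP in the gas phase came out 2.4 kcal/mol too low. The far side of the step shows a reaction energy of -34.6 kcal/mol in electronic energy between the separate, relaxed molecules of the two sides at ωB97M-V/def2-TZVP//B3LYP-D3(BJ)/def2-SVP in the gas phase. On that energy, the blind forecast of -32.0 kcal/mol for the reaction energy in electronic energy between the separate, relaxed molecules of the two sides at ωB97M-V/def2-TZVP//B3LYP-D3(BJ)/def2-SVP in the gas phase came out 2.6 kcal/mol too high.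

From where do I count? With the other starting point I find a barrier in electronic energy above the complex of the two partners at ωB97M-V/def2-TZVP//B3LYP-D3(BJ)/def2-SVP in the gas phase that comes to 24.1 kcal/mol. At the geometry's own level, counted from the complex of the two partners the barrier in electronic energy at B3LYP-D3(BJ)/def2-SVP in the gas phase is 5.4 kcal/mol higher than counted from the separated molecules. The depth of the complex is no sharp number here: in a double-zeta basis close partners borrow each other's basis functions, and that lowers both the complex and the transition state by a few kcal/mol against the separated molecules.

Next I change the level and leave the geometries alone. Keeping the structures of the saddle point and of the minima on both sides as B3LYP-D3(BJ)/def2-SVP gave them, the barrier in electronic energy above the separated molecules in the gas phase is 15.7 kcal/mol at B3LYP-D3(BJ)/def2-SVP, 22.5 kcal/mol at B3LYP/6-31G(d), 20.2 kcal/mol at ωB97X-D/6-311+G(d,p), 19.1 kcal/mol at ωB97X-D/def2-SVP and 20.4 kcal/mol at ωB97M-V/def2-TZVP. Against the geometry's own level I note one shift: set against B3LYP-D3(BJ)/def2-SVP, B3LYP/6-31G(d)//B3LYP-D3(BJ)/def2-SVP raises the barrier, counted from the separated molecules, by 6.8 kcal/mol, both in electronic energy in the gas phase.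

The medium comes at the end. For the polar continuum, going from the gas phase to a conductor-like polarizable continuum model of acetonitrile at B3LYP-D3(BJ)/def2-SVP, in electronic energy, raises the barrier, counted from the separated molecules, by 1.1 kcal/mol. With the other model of the same solvent, going from the gas phase to the SMD (solvation model based on density) continuum model of acetonitrile at B3LYP-D3(BJ)/def2-SVP, in electronic energy, moves the barrier, counted from the separated molecules, by 0.2 kcal/mol, which counts as about the same. For toluene, going from the gas phase to a conductor-like polarizable continuum model of toluene at B3LYP-D3(BJ)/def2-SVP, in electronic energy, moves the barrier, counted from the separated molecules, by 0.6 kcal/mol, which counts as about the same.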